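Notes for later, reactant end of the path, every bond still as drawn. The whole step: `CO[C:6](=O)[C@@:5]1(C)[CH:8]=[CH:9][C:3](Br)=[CH:4]1>>CO[C:6](=O)[C@@H:8]1[C:5](C)=[CH:4][C:3](Br)=[CH:9]1`.

Reading the left side first. The ring has five carbon atoms. Going round it: C5, C8, C9, C3, C4, and back to C5. C5 bears no hydrogen; it carries a methyl group and the ester group, whose carbonyl carbon is C6. Bromine stands on C3. The ring double bonds are C8-C9 and C3-C4, and C5 is bonded to C8 on one side and to C4 on the other.

On the right side the ester group stands on C8, which keeps its hydrogen, the methyl group stays on C5 and bromine stays on C3. The ring double bonds there are C5-C4 and C9-C3. So C6-C5 breaks and C6-C8 forms: one bond lost, one new, and C6 moves to the ring neighbour of C5. In the ring, C8-C9 drops to a single bond, C3-C4 drops to a single bond, C5-C4 rises to a double bond and C9-C3 rises to a double bond.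

As drawn, from left to right, this step is a [1,5]-sigmatropic shift of an acyl group around a cyclopentadiene ring.

For the numbers from here on: unless the sentence names something else, read every energy as electronic energy at B3LYP-D3(BJ)/def2-SVP in the gas phase and every barrier as measured from the minimum at the reactant end of the path. Bond orders are Wiberg bond orders in the IAO basis.

Take C6 against its old partner C5 and its new partner C8: 1% into the stretch of the path in which the bonds change, the electronic energy at B3LYP-D3(BJ)/def2-SVP in the gas phase stands at 6.6 kcal/mol above the minimum at the reactant end of the path; C6-C8 is 2.27 Å long (bond order 0.05), C6-C5 is 1.56 Å long (0.86).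

How high is the highest point between the two ends of the path? The calculation has a barrier that comes to 28.0 kcal/mol above the minimum at the reactant end of the path, in electronic energy at B3LYP-D3(BJ)/def2-SVP in the gas phase. Beside it goes a barrier that comes to 30.7 kcal/mol above the minimum at the reactant end of the path, in electronic energy at ωB97M-V/def2-TZVP//B3LYP-D3(BJ)/def2-SVP in the gas phase.

Where on the stretch does that transition state lie? 51% of the stretch of the path in which the bonds change lies before the transition state. And what kind of transition state is this one? Judged by how far the bond changes have come at the transition state, 49% on average (under 40% early, over 60% late), the transition state is central; the per cent of the stretch says where it lies on the way, which is another measure. Along the path the bonds change in one stage.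

Next look at C6-C8 and C6-C5 at the other edge of the stretch: 98% into the stretch of the path in which the bonds change, the electronic energy at B3LYP-D3(BJ)/def2-SVP in the gas phase stands at 5.3 kcal/mol above the minimum at the reactant end of the path; C6-C8 is 1.56 Å long (bond order 0.88), C6-C5 is 2.27 Å long (0.05).

The path goes on beyond the point at 98% of that stretch: the energy there is still 8.9 kcal/mol above the minimum at the product end of the path. The calculation finds a -3.6 kcal/mol reaction energy between the minima at the two ends of the path, in electronic energy at B3LYP-D3(BJ)/def2-SVP in the gas phase.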